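`C/[N:4]=[CH:5]/[C:9](C(=O)C(F)(F)F)=[C:3](/C)[CH3:8]`

As drawn, a methyl group sits on N4, a trifluoroacetyl group on C9, and two methyl groups on C3, C8 being the carbon of one of them: `C/[N:4]=[CH:5]/[C:9](C(=O)C(F)(F)F)=[C:3](/C)[CH3:8]>>C[NH:4]/[CH:5]=[C:9](/C(=O)C(F)(F)F)[C:3](C)=[CH2:8]`. As drawn, from left to right, this step is a [1,5] sigmatropic shift of hydrogen from a methyl group, cis to the imine carbon and facing the lone pair of nitrogen, to the nitrogen of a 1-azadiene, giving a dienamine. The left side holds one molecule, `C/N=C/C(C(=O)C(F)(F)F)=C(C)C`, an open-chain azadiene in which the atoms N4, C5, C9, C3 and C8 are joined in that sequence. C5-N4 is its imine double bond, C3-C9 is its carbon-carbon double bond, and C9-C5 is the single bond between the two. The right side also holds one molecule, `[CH2:8]=[C:3](C)/[C:9](=[CH:5]\[NH:4]C)C(=O)C(F)(F)F`, the dienamine, an isomer of the molecule on the left. Neither molecule carries a formal charge. The new bond is H8-N4, and H8-C8 breaks. C8-C3 rises to a double bond and C9-C5 rises to a double bond. C3-C9 drops to a single bond and C5-N4 drops to a single bond. On the right, C8 is a methylene end, and the C9-C5 double bond carries N4 at one end and the trifluoroacetyl group at the other. For both reaction energies the reactant side's energy is taken off the product side's: a difference between the reactant and the product, each at its lowest located minimum; the level is B3LYP-D3(BJ)/def2-SVP in the gas phase, for geometries and harmonic frequencies too; the class is one in which one molecule becomes another; each species counts as an ideal gas at 1 atm, 298.15 K. For this step the calculation gives a reaction energy of -7.5 kcal/mol in electronic energy and of -6.7 kcal/mol in free energy: its correction is +0.8 kcal/mol. This correction is made of +1.0 kcal/mol in zero-point energy and thermal enthalpy and -0.2 kcal/mol in the entropy term. For the 14,077 computed steps of whatever class in which one molecule becomes another, the largest with 26 non-hydrogen atoms, the middle one of the corrections is 0.0 kcal/mol; four in five stay between -1.7 kcal/mol and +2.8 kcal/mol; for a step whose class is not counted, that gives: the electronic reaction energy as it stands, margin 2.8 kcal/mol. The 71 steps counted for this class have their median correction at +1.2 kcal/mol, and four in five of the corrections lie between +0.7 kcal/mol and +2.0 kcal/mol; the step told here stands inside that range. The reaction energy in free energy of a further step of this class is estimated by its electronic reaction energy plus 1.2 kcal/mol, the margin being 0.8 kcal/mol (how far that range reaches from its median); a margin here is on the correction alone, not on the reaction energy's own accuracy. On this step the coarser rule adds nothing: -7.5 kcal/mol against -6.7 kcal/mol computed, 0.8 kcal/mol apart, inside the coarser rule's margin of 2.8 kcal/mol. The class's rule, worked likewise: -7.5 kcal/mol plus 1.2 kcal/mol gives -6.3 kcal/mol, 0.4 kcal/mol from the computed -6.7 kcal/mol, inside the class's margin of 0.8 kcal/mol; here the class's rule comes nearer.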